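Notes to self on the step `C1CC1[N+:7](=[CH2:8])[O-:2].C[N:4]=[CH2:5]>>C[N:4]1[CH2:8][N:7](C2CC2)[O:2][CH2:5]1`. Start with what is drawn. N7 carries a cyclopropyl group and a positive formal charge, O2 next to it carries the negative charge, and C8 is a bare methylene end. In the second molecule a methyl group sits on N4, and C5 is again a methylene end. The step drawn here, read from left to right, is a 1,3-dipolar cycloaddition of a nitrone to an imine. C8-N4 and O2-C5 are the two new bonds, C8-N7 drops to a single bond, and N4-C5 drops to a single bond. The product ring has five atoms: N4, C8, N7, O2 and C5, with the cyclopropyl group still on N7 and the methyl group still on N4. The transition state is endo, with the methyl group as the reference.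

So how high is the barrier of this step? And when one saddle point has several numbers attached to it, what kind of energy is being quoted, and counted from where? To fix the convention for these notes, barriers are counted from the separated molecules; unless something else is named they are given in electronic energy, in the gas phase, at ωB97M-V/def2-TZVP//B3LYP-D3(BJ)/def2-SVP. The bare number comes first, and everything else gets read against it. The saddle point carries a barrier in electronic energy above the separated molecules at ωB97M-V/def2-TZVP//B3LYP-D3(BJ)/def2-SVP in the gas phase that comes to 10.9 kcal/mol.

Now go through the kinds of energy one at a time, keeping the same zero. One kind on, the step has a barrier in electronic energy with zero-point energy above the separated molecules at ωB97M-V/def2-TZVP//B3LYP-D3(BJ)/def2-SVP in the gas phase that comes to 12.8 kcal/mol. The following kind carries a barrier in enthalpy above the separated molecules at ωB97M-V/def2-TZVP//B3LYP-D3(BJ)/def2-SVP in the gas phase that comes to 12.1 kcal/mol. Then come the free energies, starting from a barrier in free energy (harmonic, 1 atm) above the separated molecules at ωB97M-V/def2-TZVP//B3LYP-D3(BJ)/def2-SVP in the gas phase that comes to 25.2 kcal/mol. The low modes get their own treatment in a barrier in free energy (low modes after Grimme, 1 atm) above the separated molecules at ωB97M-V/def2-TZVP//B3LYP-D3(BJ)/def2-SVP in the gas phase that comes to 25.4 kcal/mol. The standard state of a free energy in a dissolved system is the reference concentration at which each species is taken to be present when that free energy is quoted. With that other reference the step carries a barrier in free energy (harmonic, 1 M) above the separated molecules at ωB97M-V/def2-TZVP//B3LYP-D3(BJ)/def2-SVP in the gas phase that comes to 23.3 kcal/mol. The low-mode version is a barrier in free energy (low modes after Grimme, 1 M) above the separated molecules at ωB97M-V/def2-TZVP//B3LYP-D3(BJ)/def2-SVP in the gas phase that comes to 23.5 kcal/mol.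

From where else can the same saddle point be counted? Counted this way, the calculation has a barrier in electronic energy above the complex of the two partners at ωB97M-V/def2-TZVP//B3LYP-D3(BJ)/def2-SVP in the gas phase that comes to 15.6 kcal/mol. Its free-energy counterpart is a barrier in free energy (harmonic, 1 atm) above the complex of the two partners at ωB97M-V/def2-TZVP//B3LYP-D3(BJ)/def2-SVP in the gas phase that comes to 19.2 kcal/mol. The other reference state goes with a barrier in free energy (harmonic, 1 M) above the complex of the two partners at ωB97M-V/def2-TZVP//B3LYP-D3(BJ)/def2-SVP in the gas phase that comes to 19.2 kcal/mol.

How far apart do the two zeros lie? Counted from the complex of the two partners the barrier in electronic energy at B3LYP-D3(BJ)/def2-SVP in the gas phase is 6.2 kcal/mol higher than counted from the separated molecules. The depth of the complex is no sharp number here: in a double-zeta basis close partners borrow each other's basis functions, and that lowers both the complex and the transition state by a few kcal/mol against the separated molecules.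

Last question: where does the step lead? The path ends with a -18.0 kcal/mol reaction energy in electronic energy between the minima at the two ends of the path at ωB97M-V/def2-TZVP//B3LYP-D3(BJ)/def2-SVP in the gas phase. The geometry level shows a -13.2 kcal/mol reaction energy in electronic energy between the minima at the two ends of the path at B3LYP-D3(BJ)/def2-SVP in the gas phase.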